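`O=[C:1]1[CH2:4][C@@H:6](c2ccccc2Cl)[O:9]1`

Groups first, as drawn. C6 bears an aryl group, a benzene ring with chlorine on the ring carbon next to the point of attachment, plus one hydrogen. Its neighbour C4 is a methylene with two hydrogens and nothing else beyond its ring bonds. C1 is a carbonyl carbon whose oxygen lies outside the ring, and O9 is the ring oxygen, bridging C1 and C6.

The step as drawn is `O=[C:1]1[CH2:4][C@@H:6](c2ccccc2Cl)[O:9]1>>O=[C:1]=[CH2:4].Clc1ccccc1[CH:6]=[O:9]`.

The step drawn here, read from left to right, is a [2+2] cycloreversion of a beta-lactone to a ketene and a carbonyl compound.

The reactant `O=[C:1]1[CH2:4][C@@H:6](c2ccccc2Cl)[O:9]1` is a four-membered ring of C1, C4, C6 and O9, a cyclic ester with the carbonyl on C1. C6 is its one stereocentre, drawn with a defined configuration. Two ring bonds break, and they lie opposite each other in the ring: C4-C6, the carbon-carbon bond between the methylene and the aryl-bearing carbon, and O9-C1, the single bond from the ring oxygen to the carbonyl carbon. The ring is gone, and two molecules stand in its place. C4-C1 rises to a double bond, and C1 now bears two double bonds, one to C4 and one to its carbonyl oxygen, with C4 a methylene end. That fragment is the ketene `C=C=O`. C6-O9 rises to a double bond, and C6 now bears the aryl group, its hydrogen and a doubly bonded oxygen. That fragment is the aldehyde `O=Cc1ccccc1Cl`, and it has no stereocentre.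

Both barriers are electronic energies in the gas phase, counted from the reactant at its lowest located minimum, on geometries from B3LYP-D3(BJ)/def2-SVP. From B3LYP/def2-SVP to B3LYP-D3(BJ)/def2-SVP this step's barrier goes from 47.7 kcal/mol to 48.0 kcal/mol: by +0.3 kcal/mol. Its class, 161 steps computed alike, has a median of -0.6 kcal/mol for that change, with eight of ten from -1.1 kcal/mol to 0.0 kcal/mol: this step lies over the upper end of that span. In eight of ten or more of these steps the class's median, added to the barrier at B3LYP/def2-SVP, gave the barrier at B3LYP-D3(BJ)/def2-SVP to within 0.6 kcal/mol: on a next step of the class computed alike allow for that much. Tried on this step: 47.1 kcal/mol expected, 48.0 kcal/mol found at B3LYP-D3(BJ)/def2-SVP: off by 0.9 kcal/mol, outside the allowance. On the same geometries the more reliable ωB97M-V/def2-TZVP gives this step a barrier of 55.4 kcal/mol.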